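Bonds to make and break, by label, in `CCN[C:1](=O)[O:6][CH3:7]>>CCN[CH:1]=O.[O:6]=[CH2:7]`: C1-H7 to make, C7-H7 and C1-O6 to break. A class here gathers steps in which the same bonds change; in this step a carbon-hydrogen bond forms, a carbon-hydrogen bond breaks, a carbon-oxygen bond breaks and a carbon-oxygen single bond becomes a double bond; its fellow members are steps that start from one molecule, from two public data sets, recomputed here. For the class it counts which bonds change and which of them share an atom, nothing else in the molecule; no member has more than 9 non-hydrogen atoms.

The reactant `CCN[C:1](=O)[O:6][CH3:7]` is a methyl carbamate with an ethyl group on its nitrogen. C1 is the carbonyl carbon: it bears the doubly bonded oxygen, the nitrogen and O6. The nitrogen carries one hydrogen besides its ethyl group. O6 is the methoxy oxygen, with C1 and C7 as its two neighbours. C7 is the methyl carbon and bears three hydrogens; H7 is the one that reacts, and the other two have no label. C1 and C7 are joined through O6 alone. At the saddle point the reacting atoms C1, O6, C7 and H7 form a ring of four atoms. In the products C1 bears the former H7 where O6 stood, next to the carbonyl oxygen and the nitrogen: that fragment is the formamide `CCNC=O`. O6-C7 rises to a double bond, and C7 now bears two hydrogens and O6: that fragment is formaldehyde, `C=O`.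

One level throughout, B3LYP-D3(BJ)/def2-SVP, gas phase, geometries and harmonic frequencies included; in this class one molecule passes through the saddle point; each barrier is taken from the minimum at the reactant end of the path. The zero-point energy is the vibrational energy left at absolute zero; the saddle point's share less the starting point's is added to the electronic barrier. In electronic energy the barrier is 92.2 kcal/mol, with zero-point energy 88.1 kcal/mol: this step's correction comes to -4.1 kcal/mol. Among 63 steps of this class the correction runs from -5.5 kcal/mol to -3.4 kcal/mol in four cases of five, with -4.3 kcal/mol as its median; the step told here lies inside that range. For a further step of the class: its electronic barrier less 4.3 kcal/mol, margin 1.2 kcal/mol: enough in at least four of five counted steps. For this step the median correction gives 87.9 kcal/mol, the computed barrier 88.1 kcal/mol: a gap of 0.2 kcal/mol, inside the margin.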